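`C[C@@]1(C2CC2)C[C@@H:2]2[CH:7]=[CH:3][C@H:6]1[N:4]=[N:5]2`

A: Take the bicyclic reactant. C6 is bonded to a quaternary carbon that carries a methyl group and a cyclopropyl group, and C2 is bonded to a ring methylene. N5 sits on C2, N4 sits on C6, and the two nitrogens are doubly bonded to each other. A C7-C3 double bond spans the other side of the bicycle.

B: And the step as drawn?

A: It is `C[C@@]1(C2CC2)C[C@@H:2]2[CH:7]=[CH:3][C@H:6]1[N:4]=[N:5]2>>C[C@@]1(C2CC2)C[CH:2]=[CH:7][CH:3]=[CH:6]1.[N:5]#[N:4]`. As drawn, from left to right, this step is a retro-Diels-Alder loss of dinitrogen from the bicyclic adduct of an azine and an alkene.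

B: Which bonds change?

A: C2-N5 and N4-C6 break. C2-C7 rises to a double bond, C6-C3 rises to a double bond, and C3-C7 drops to a single bond. N5-N4 ends as the triple bond of dinitrogen.

B: What would one guess for the climb from the structures alone?

A: The forecaster reasoned that both carbon-nitrogen bonds would stretch in one pericyclic event. It thought the ring double bond would be the key enabler. It judged that the methyl and cyclopropyl groups would matter little to the reacting atoms. It reasoned that the transition state should be reached easily.

B: And the driving force?

A: The forecaster reasoned that the new triple bond and the conjugated diene would drive the step, and it expected the opening of the bicyclic cage to add to that.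

B: So how high is the barrier?

A: Unless something else is named, an energy here is an electronic energy at ωB97M-V/def2-TZVP on geometries from B3LYP-D3(BJ)/def2-SVP in the gas phase and a barrier is counted from the reactant at its lowest located minimum. The calculation gives an 11.3 kcal/mol barrier in electronic energy above the reactant at its lowest located minimum at ωB97M-V/def2-TZVP//B3LYP-D3(BJ)/def2-SVP in the gas phase. The blind forecast of 21.0 kcal/mol for the barrier in electronic energy above the reactant at its lowest located minimum at ωB97M-V/def2-TZVP//B3LYP-D3(BJ)/def2-SVP in the gas phase was 9.7 kcal/mol too high.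

B: Add the zero-point energy.

A: That yields a 9.5 kcal/mol barrier in electronic energy with zero-point energy above the reactant at its lowest located minimum at ωB97M-V/def2-TZVP//B3LYP-D3(BJ)/def2-SVP in the gas phase.

B: Enthalpy?

A: Here we have a 9.7 kcal/mol barrier in enthalpy above the reactant at its lowest located minimum at ωB97M-V/def2-TZVP//B3LYP-D3(BJ)/def2-SVP in the gas phase.

B: Free energy?

A: The harmonic treatment offers a 9.1 kcal/mol barrier in free energy (harmonic, 1 atm) above the reactant at its lowest located minimum at ωB97M-V/def2-TZVP//B3LYP-D3(BJ)/def2-SVP in the gas phase. Treating the low modes after Grimme yields a 9.3 kcal/mol barrier in free energy (low modes after Grimme, 1 atm) above the reactant at its lowest located minimum at ωB97M-V/def2-TZVP//B3LYP-D3(BJ)/def2-SVP in the gas phase.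

B: What is the standard state?

A: The standard state names the pressure or concentration to which a free energy is referred, and for a dissolved species that is a fixed concentration. Referred to concentration, the Grimme treatment has a 9.3 kcal/mol barrier in free energy (low modes after Grimme, 1 M) above the reactant at its lowest located minimum at ωB97M-V/def2-TZVP//B3LYP-D3(BJ)/def2-SVP in the gas phase.

B: Same geometries, other levels?

A: Keeping the structures of the saddle point and of the minima on both sides as B3LYP-D3(BJ)/def2-SVP gave them, the barrier in electronic energy above the reactant at its lowest located minimum in the gas phase is 7.7 kcal/mol at B3LYP-D3(BJ)/def2-SVP, 6.7 kcal/mol at B3LYP/6-31G(d), 6.5 kcal/mol at B3LYP-D3(BJ)/def2-TZVP, 11.5 kcal/mol at ωB97X-D/def2-TZVP and 11.3 kcal/mol at ωB97M-V/def2-TZVP.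

B: And a solvent?

A: At B3LYP-D3(BJ)/def2-SVP, in electronic energy, a conductor-like polarizable continuum model of acetonitrile in place of the gas phase raises the barrier, counted from the reactant at its lowest located minimum, by 2.2 kcal/mol.

B: Where does the step lead?

A: The path closes with a reaction energy of -42.4 kcal/mol in electronic energy between the minima at the two ends of the path at ωB97M-V/def2-TZVP//B3LYP-D3(BJ)/def2-SVP in the gas phase. The blind forecast of -56.0 kcal/mol for the reaction energy in electronic energy between the separate, relaxed molecules of the two sides at ωB97M-V/def2-TZVP//B3LYP-D3(BJ)/def2-SVP in the gas phase was 17.5 kcal/mol too low.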